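`C[N:5](C)[C:3](=[O:2])[C:8](N)=[CH2:6]`

N5-C6 must form and N5-C3 must break in the reaction `C[N:5](C)[C:3](=[O:2])[C:8](N)=[CH2:6]>>C[N:5](C)[CH2:6][C:8](N)=[C:3]=[O:2]`. By its class are meant the steps of two public data sets, computed anew, that share its pattern of bonds formed, broken and changed in order between the same elements.

The starting material, `[CH2:6]=[C:8](N)[C:3](=[O:2])[N:5](C)C`, is a small amide, and one molecule goes in and one comes out, with the same atoms: the step is an isomerisation. Both molecules as drawn are open chains, and neither drawn structure carries a formal charge. In the amide, the carbonyl carbon C3 has three neighbours: O2, the nitrogen N5 and the alkene carbon C8. C8 bears an amino group and is double-bonded to the terminal methylene carbon C6. C6 has two hydrogens and no heteroatom on it. N5 bears two methyl groups, and these stay on it throughout the step. The amino group stays on C8, and no hydrogen changes place. The dimethylamino group is therefore what travels, along the three-carbon chain, from C3 at one end to C6 at the other.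

C8-C6 drops to a single bond, and C3-C8 rises to a double bond. C3-O2 is drawn as a double bond on both sides of the arrow. At the saddle point, N5, C3, C8 and C6 form a four-membered ring, and C3-O2 lies outside it.

The product, `C[N:5](C)[CH2:6][C:8](N)=[C:3]=[O:2]`, is a ketene: C3 now bears two double bonds, to O2 and to C8, and C6 now bears the dimethylamino group.

Electronic energies in the gas phase, barriers from the minimum at the reactant end of the path; both levels on geometries from B3LYP-D3(BJ)/def2-SVP. Between B3LYP/def2-SVP and B3LYP-D3(BJ)/def2-SVP this step's barrier moves by -0.4 kcal/mol: from 62.6 kcal/mol to 62.2 kcal/mol. Among the 181 steps of its class computed alike the median move is -0.4 kcal/mol; between -1.1 kcal/mol and +0.1 kcal/mol lie eight of ten: this step lies inside that span. A small median move, -0.4 kcal/mol: what counts on a next step of this class computed alike is the allowance, 0.7 kcal/mol around the barrier at B3LYP/def2-SVP with the median added: it held in eight of ten or more of these steps. On this step itself 62.6 kcal/mol with the median added gives 62.2 kcal/mol, 0.0 kcal/mol from the 62.2 kcal/mol at B3LYP-D3(BJ)/def2-SVP: within that allowance; without the median added the miss is 0.4 kcal/mol; this step is itself among the 181 steps counted.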